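One bond has to be made in `C/[CH:2]=[CH:1]/[CH-:8][N+:3](c1cccc(Cl)c1)=[CH2:4]>>C[C@@H:2]1[CH2:4][N:3](c2cccc(Cl)c2)[CH:8]=[CH:1]1`, namely C4-C2. No pair of bonded atoms comes apart. As drawn, from left to right, this step is a 1,5-electrocyclisation of a C-vinyl azomethine ylide. The reactant is an open chain running C2, C1, C8, N3, C4, with a trans double bond between C2 and C1 as drawn. N3 bears a formal positive charge and is double-bonded to C4, while C8 bears a formal negative charge. C2 carries a methyl group and one hydrogen, C1 and C8 carry one hydrogen each, C4 carries two hydrogens, and N3 carries a phenyl ring with chlorine meta to the nitrogen. The product is a neutral molecule with a new five-membered ring of four carbons and one nitrogen. The new bond C4-C2 joins the two ends of the chain. N3-C4 drops to a single bond, C1-C2 drops to a single bond, and C8-C1 rises to a double bond. N3 is an amine nitrogen on the product side, bonded to C4, C8 and the aryl ring. C2 is a stereocentre as drawn, bonded to C1, C4, the methyl group and one hydrogen, and C4 is a ring methylene. Both levels are run on one set of geometries, from B3LYP-D3(BJ)/def2-SVP; all energies are electronic energies in the gas phase; a reaction energy is the difference between the reactant and the product, each at its lowest located minimum. From B3LYP-D3(BJ)/def2-SVP to B3LYP-D3(BJ)/def2-TZVP this step's reaction energy goes from -42.7 kcal/mol to -40.1 kcal/mol: a shift of +2.6 kcal/mol. Over 169 counted steps of this class, the shift has its median at +2.8 kcal/mol; +2.3 kcal/mol to +3.8 kcal/mol holds eight of ten; this step is among those counted and lies inside that span. Given a further step of the class, its reaction energy at B3LYP-D3(BJ)/def2-SVP plus 2.8 kcal/mol stands for the one at B3LYP-D3(BJ)/def2-TZVP, with a margin of 1.0 kcal/mol, that span's farthest reach from its median; the margin is on the shift between the two levels alone, not on how accurate either level is. Applied to this step, the rule turns -42.7 kcal/mol into -39.9 kcal/mol (plus 2.8 kcal/mol); at B3LYP-D3(BJ)/def2-TZVP the calculation gives -40.1 kcal/mol, a gap of 0.2 kcal/mol, inside the margin; taken over unchanged, the value at B3LYP-D3(BJ)/def2-SVP would lie 2.6 kcal/mol from the one at B3LYP-D3(BJ)/def2-TZVP.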